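The question is how high the barrier of the step `N#CCC1(CC#N)C[C:2]([C:7](=[O:5])[O-:9])([N+:8](=[O:4])[O-:6])C1>>N#CCC1(CC#N)C[C:2](=[N+:8]([O-:4])[O-:6])C1.[C:7](=[O:5])=[O:9]` lies, how long C7-C2 is at its transition state, and where on the path that transition state stands.

The forecaster thought of the nitro group on C2 as the driving element of the step. It reasoned that this group would be among the strongest acceptors able to stabilise a carbanion-like centre. The electron pair left on C2 should pass into the nitro group, and C2-N8 should gain double-bond character. C7 should straighten out into carbon dioxide along the way. The four-membered ring was thought to work in the other direction. C2 would have to go from tetrahedral to planar with an exocyclic double bond, and that should cost energy at the transition state and in the product anion. The forecaster expected a barrier somewhat above that of an acyclic analogue. The forecaster pictured the carbon-carbon bond as simply stretched until a neutral fragment departs. It pictured the nitro group as partly flattened at that point and the carbon dioxide as still bent. It judged the step roughly thermoneutral and concluded that the transition state would sit centrally between reactant and product.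

The step drawn here, read from left to right, is a loss of carbon dioxide from a nitroacetate anion.

The drawn structures fix what must change. The reactant has a four-membered ring of carbon atoms, with two cyanomethyl groups on one ring carbon. C2 stands across the ring from that carbon and bears the carboxylate group through C7 and the nitro group through N8. The negative charge of the carboxylate is drawn on O9, and N8 carries a positive formal charge next to the negative O6. C7-C2 breaks, C7-O9 rises to a double bond, C2-N8 rises to a double bond and N8-O4 drops to a single bond. The product anion keeps the four-membered ring, with O4 and O6 both drawn negative on N8.

The first thing to settle is the length of the breaking bond. For the atoms and bonds that come up now, charges are IAO charges and bond orders are Wiberg bond orders in the IAO basis, at B3LYP-D3(BJ)/ma-def2-SVP (with p functions on hydrogen). The optimised structures have C7-C2 at 1.58 Å at the reactant end of the path and then C7-C2 at 2.31 Å at the transition state. The forecast of 2.15 Å for C7-C2 proved 0.16 Å too short.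

How far have the bonds come at that saddle point? Within the departing unit the calculation has an O9-C7 bond order of 1.81 and a C7-O5 bond order of 1.81. Around the nitrogen the saddle point carries a C2-N8 bond order of 1.27, with an N8-O4 bond order of 1.26 and an N8-O6 bond order of 1.26. The breaking bond itself has a C7-C2 bond order of 0.20. C7-C2 has covered 77% of the way to its product bond order. The two carbon atoms of that bond come next. The structures carry 0.52 e on C7 at the reactant end of the path and then 0.63 e on C7 at the transition state. On the ring side they carry 0.01 e on C2 at the reactant end of the path and then -0.07 e on C2 at the transition state. Along the path the bonds change in one stage. As for the position of the saddle point on the path, the blind forecast that the transition state would be central does not hold: the transition state is late.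

Now the energies, which all rest on one convention: unless something else is named, barriers are counted from the minimum at the reactant end of the path and given in electronic energy, in a conductor-like polarizable continuum model of water, at ωB97M-V/def2-TZVP//B3LYP-D3(BJ)/ma-def2-SVP (with p functions on hydrogen); the geometries were optimised in that medium too. For the whole step the calculation finds a 13.8 kcal/mol reaction energy at ωB97M-V/def2-TZVP//B3LYP-D3(BJ)/ma-def2-SVP (with p functions on hydrogen) in a conductor-like polarizable continuum model of water, in electronic energy, between the minima at the two ends of the path. At this level and between these minima, the step is more uphill than the forecaster's guess of roughly thermoneutral.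

How does the medium bear on the barrier? Going from the gas phase to a conductor-like polarizable continuum model of water at B3LYP-D3(BJ)/ma-def2-SVP (with p functions on hydrogen), both on the geometries optimised in a conductor-like polarizable continuum model of water, in electronic energy, raises the barrier, counted from the reactant at its lowest located minimum, by 1.9 kcal/mol. Going from the gas phase to a conductor-like polarizable continuum model of dichloromethane at B3LYP-D3(BJ)/ma-def2-SVP (with p functions on hydrogen), both on the geometries optimised in a conductor-like polarizable continuum model of water, in electronic energy, raises the barrier, counted from the reactant at its lowest located minimum, by 1.7 kcal/mol.

How high is the barrier itself? Level after level on the same structures (the saddle point and the minima on both sides, from B3LYP-D3(BJ)/ma-def2-SVP (with p functions on hydrogen)), the barrier in electronic energy above the minimum at the reactant end of the path in a conductor-like polarizable continuum model of water reads 15.7 kcal/mol at B3LYP-D3(BJ)/ma-def2-SVP (with p functions on hydrogen), 13.7 kcal/mol at B3LYP-D3(BJ)/def2-TZVP, 18.0 kcal/mol at M06-2X/def2-TZVP, 18.0 kcal/mol at ωB97X-D/def2-TZVP and 19.8 kcal/mol at ωB97M-V/def2-TZVP. On the height of the barrier, the blind forecast of 22.0 kcal/mol for the barrier in electronic energy above the minimum at the reactant end of the path at ωB97M-V/def2-TZVP//B3LYP-D3(BJ)/ma-def2-SVP (with p functions on hydrogen) in a conductor-like polarizable continuum model of water proved 2.2 kcal/mol too high.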